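Could you walk me through how this open chain becomes a ring, starting from the structures?

Gladly, and let us take it slowly. We begin at the reactant end of the path, with every bond as drawn on the left of this reaction: `COC(OC)[C:6]#[N+:8][CH-:4][C:3](C1CC1)=[O:7]>>COC(OC)[c:6]1[n:8][cH:4][c:3](C2CC2)[o:7]1`. As drawn, from left to right, this step is a ring closure of a C-acyl nitrile ylide to an oxazole.

Read the left side atom by atom. C6 carries the dimethoxymethyl group and is drawn with a triple bond to N8. N8 bears a formal positive charge and is joined to C4, which bears a formal negative charge and one hydrogen. C4 is joined by a single bond to C3, and C3 carries the cyclopropyl group and a double bond to O7. Follow the chain from one end to the other and the atoms come in the order C6, N8, C4, C3, O7. The atoms at its two ends are the ones that meet.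

Now read the right side. The product carries no formal charges and holds a five-membered ring of three carbons, one nitrogen and one oxygen. The dimethoxymethyl and cyclopropyl groups stay on their carbons. The new bond is C6-O7, which closes the ring. Written with its double bonds in fixed places, the ring shows how the other bonds are redrawn: C3-O7 drops to a single bond, C4-C3 rises to a double bond, and C6-N8 goes from a triple to a double bond.

Two conventions come in here. Here the level is B3LYP-D3(BJ)/def2-SVP in the gas phase, energies are told in electronic energy and a barrier is measured from the minimum at the reactant end of the path, save where something else is named. Also, the bond orders are of Wiberg's kind, in the IAO basis.

Look at C6 and O7. 24% into the stretch of the path in which the bonds change, the electronic energy at B3LYP-D3(BJ)/def2-SVP in the gas phase stands at 3.8 kcal/mol above the minimum at the reactant end of the path; C6-O7 is 2.40 Å long (bond order 0.19).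

Where does the transition state lie? The transition state is reached at 28% of the stretch of the path in which the bonds change.

How high is the barrier? The calculation gives a barrier that comes to 3.9 kcal/mol above the minimum at the reactant end of the path, in electronic energy at B3LYP-D3(BJ)/def2-SVP in the gas phase. Next to it stands a barrier that comes to 3.0 kcal/mol above the minimum at the reactant end of the path, in electronic energy at ωB97M-V/def2-TZVP//B3LYP-D3(BJ)/def2-SVP in the gas phase.

Is this transition state early or late? Early or late is judged here by the bond order: the forming bond has come 15% of its way at the transition state (early under 40%, late over 60%), which makes it early; the place on the way, in per cent of the stretch, is a second measure.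

By what point on the path has the new bond made half of its change? C6-O7 has made half of its change by 64% of the stretch of the path in which the bonds change. Along the path the bonds change in one stage.

Look again at C6-O7, the bond that closes the ring. 98% into the stretch of the path in which the bonds change, the electronic energy at B3LYP-D3(BJ)/def2-SVP in the gas phase stands at 23.8 kcal/mol below the minimum at the reactant end of the path; C6-O7 is 1.44 Å long (bond order 1.02). The path goes on beyond the point at 98% of that stretch: the energy there is still 13.6 kcal/mol above the minimum at the product end of the path. For the whole step, the calculation finds a reaction energy that comes to -37.4 kcal/mol between the minima at the two ends of the path, in electronic energy at B3LYP-D3(BJ)/def2-SVP in the gas phase. B3LYP-D3(BJ)/def2-SVP puts this step's reaction energy too high: on the same geometries ωB97M-V/def2-TZVP gives -44.6 kcal/mol.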